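The question is which bonds change in the step `O=[CH:7][NH:9]C1CC1>>[H][H].O=[C:7]=[N:9]C1CC1` and how high its barrier stands. The reacting carbon C7 carries a doubly bonded oxygen and the hydrogen H7, which makes it the carbon of a formyl group, and that group sits directly on the reacting nitrogen N9. N9 carries the hydrogen H9 and a cyclopropyl ring, a three-membered ring of carbon atoms joined to N9 through one ring carbon, and the two remaining ring carbons are methylene groups. The starting material is one neutral molecule, an amide with one hydrogen on its nitrogen. In this step a hydrogen-hydrogen bond forms, a carbon-hydrogen bond breaks, a hydrogen-nitrogen bond breaks and a carbon-nitrogen single bond becomes a double bond; the steps of its class, steps that start from one molecule, taken from two public data sets and computed anew, all share this pattern of bonds between the same elements. The class takes in which changing bonds share an atom and leaves out all else in a structure; in size the members go up to 8 non-hydrogen atoms.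

The two hydrogens that react stand on neighbouring atoms: H7 on C7 and H9 on N9, with C7-N9 the single bond that joins those atoms. The C7-H7 bond breaks and the N9-H9 bond breaks, so two bonds break in this step and one forms. That one is the new H7-H9 bond, and it makes up the whole of the dihydrogen product. C7-N9 rises to a double bond. At the saddle point the reacting atoms C7, N9, H9 and H7 form a ring of four atoms. The second product is an isocyanate: C7 now bears the oxygen and N9, each by a double bond, and N9 bears C7 and the cyclopropyl ring.

In this class one molecule passes through the saddle point; its barriers here are measured from the minimum at the reactant end of the path, at B3LYP-D3(BJ)/def2-SVP, on that level's own geometries and harmonic frequencies, the gas ideal at 1 atm, 298.15 K. A free energy of activation holds more than the electronic barrier: the changes in zero-point energy and thermal enthalpy, and the entropy change times minus the temperature. This step's barrier: 80.9 kcal/mol in electronic energy, 73.6 kcal/mol in free energy; the correction is -7.3 kcal/mol. By itself the entropy term is -0.7 kcal/mol: on one molecule's way to the saddle point, translation and nearly all rotation stay as they were. -7.0 kcal/mol is the median correction over 50 of the class's steps, and -8.6 kcal/mol to -6.2 kcal/mol holds four in five of them; the step told here lies inside that range. A margin of 1.6 kcal/mol around the electronic barrier less 7.0 kcal/mol took in at least four in five of these steps: keep it for a further step. 80.9 kcal/mol less 7.0 kcal/mol leaves 73.9 kcal/mol; computed: 73.6 kcal/mol; the gap, 0.3 kcal/mol, lies inside the margin.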